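Let us begin with what the forecaster could see, and what it could not. It had the two structures, the bonds that change, the level, the medium and the question; it had no number of the calculation. We put on the board what it saw: `Cl[C:4]([CH:7]=[CH2:9])=[CH2:2].Brc1ccc(C[CH:3]=[O:5])cc1>>Cl[C:4]1=[CH:7][CH2:9][O:5][C@H:3](Cc2ccc(Br)cc2)[CH2:2]1`.

As drawn, from left to right, this step is a hetero-Diels-Alder reaction of a diene with a heterodienophile.

Partner A is `[CH2:9]=[CH:7][C:4](=[CH2:2])Cl`, which bears C2, C4, C7 and C9, and partner B is `[O:5]=[CH:3]Cc1ccc(Br)cc1`, which bears C3 and O5. Let us read the drawing atom by atom. In partner A, C4 carries the chlorine and is doubly bonded to the methylene end C2, while C7 is doubly bonded to the other methylene end C9. In partner B, C3 is the aldehyde carbon, doubly bonded to O5, and it carries the methylene that links it to the bromophenyl ring. Two bonds form: C2-C3 and C9-O5. In the product, C4-C7 rises to a double bond, and C2-C4, C7-C9 and C3-O5 each drop to a single bond. The chlorine stays on C4, and the ring of the product holds six atoms: C2, C3, O5, C9, C7 and C4.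

What does somebody make of this with no computer at hand? The forecaster reasoned that the diene would be the nucleophile and the carbonyl the electrophile. It reasoned that the chlorine on C4 would push electron density toward C2, which should then engage the electrophilic carbon C3. The forecaster thought the oxygen would be a poor partner for C9. It expected C2-C3 to be short at the transition state, and it expected C9-O5 to stay clearly longer. On the energy, the forecaster argued that the aldehyde had no activating group and no Lewis acid beside it. The forecaster reasoned that joining two molecules would add an entropic penalty to the electronic cost. Both should add to the height of the barrier. The forecaster concluded that bond making would be well along at the carbon end and just beginning at the oxygen end, and that this would average to a central transition state.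

Now we turn to the calculation, and we start with geometry. At the saddle point the reacting atoms form a ring of six atoms, and the shape is endo. Looking at the carbon-carbon contact, the optimised structure has a C2-C3 distance of 2.00 Å at the transition state. The forecast of 2.05 Å for C2-C3 turned out 0.05 Å too long, which counts as a hit. At the oxygen end of the ring we read a C9-O5 distance of 2.09 Å. The forecast of 2.35 Å for C9-O5 turned out 0.26 Å too long. The ring then closes, with a C2-C3 distance of 1.54 Å at the product end of the path and a C9-O5 distance of 1.41 Å.

From distances we move to bonding. By bond order is meant the Wiberg bond order in the IAO basis, by charge the IAO charge. The two forming bonds show a bond order of 0.50 for C2-C3 at the transition state and a bond order of 0.33 for C9-O5. Along the frame of the diene we find a bond order of 1.37 for C4-C7, a bond order of 1.37 for C2-C4 and a bond order of 1.51 for C7-C9. The carbonyl shows a bond order of 1.43 for C3-O5. How far has each forming bond come? C2-C3 has made 51% of its change in bond order, and C9-O5 has made 33% of its change in bond order. The two forming bonds have made 42% of their change in bond order on average. The blind forecast that the transition state would be central holds: this is a central transition state. The path runs in one stage.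

Charge passes between the two molecules as well: partner A has given up 0.21 e of charge at the transition state, and partner B has taken up 0.21 e of charge at the transition state.

That leaves the energy, and we fix our convention on the board. What follows is free energy (low modes after Grimme, 1 M) at B3LYP-D3(BJ)/def2-SVP in the gas phase, with each barrier counted from the separated molecules, wherever nothing else is named. Let us pull the saddle point apart into its two molecules and what holds them. The 27.1 kcal/mol of electronic energy to distort partner A, the 15.4 kcal/mol of electronic energy to distort partner B and the electronic interaction energy of -25.6 kcal/mol between them add up to the barrier of 16.9 kcal/mol in electronic energy above the separated molecules at B3LYP-D3(BJ)/def2-SVP in the gas phase. Two continuum media come next. The barrier, counted from the separated molecules, rises by 1.4 kcal/mol on the way from the gas phase into the SMD (solvation model based on density) continuum model of toluene, at B3LYP-D3(BJ)/def2-SVP, in electronic energy. The barrier, counted from the separated molecules, rises by 2.4 kcal/mol on the way from the gas phase into the SMD (solvation model based on density) continuum model of acetonitrile, at B3LYP-D3(BJ)/def2-SVP, in electronic energy. Over the whole step, the calculation has a reaction energy of -11.2 kcal/mol between the separate, relaxed molecules of the two sides, in free energy (low modes after Grimme, 1 M) at B3LYP-D3(BJ)/def2-SVP in the gas phase.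

Now the free-energy climb itself, one method at a time. We start from a barrier of 43.2 kcal/mol above the separated molecules, in free energy (low modes after Grimme, 1 M) at B3LYP/6-31G(d)//B3LYP-D3(BJ)/def2-SVP in the gas phase. Next comes a barrier of 39.4 kcal/mol above the separated molecules, in free energy (low modes after Grimme, 1 M) at M06-2X/def2-TZVP//B3LYP-D3(BJ)/def2-SVP in the gas phase. Then we write down a barrier of 39.9 kcal/mol above the separated molecules, in free energy (low modes after Grimme, 1 M) at ωB97X-D/def2-TZVP//B3LYP-D3(BJ)/def2-SVP in the gas phase. Our last entry on the board is a barrier of 31.9 kcal/mol above the separated molecules, in free energy (low modes after Grimme, 1 M) at B3LYP-D3(BJ)/def2-SVP in the gas phase. The blind forecast of 33.0 kcal/mol for the barrier in free energy (low modes after Grimme, 1 M) above the separated molecules at B3LYP-D3(BJ)/def2-SVP in the gas phase turned out 1.1 kcal/mol too high, which counts as a hit.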